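A: The step is `CCC(=O)[C@@H:2]1[CH2:3][C:1](c2ccccc2)=[N:9]1>>CCC(=O)/[CH:2]=[N:9]\[C:1](c1ccccc1)=[CH2:3]`. The bond to break is C3-C2, the ring bond between the carbon that carries the propanoyl group and the methylene carbon. Nothing forms anew, and the remaining changes are changes of order. C3-C1 rises to a double bond, N9-C2 rises to a double bond, and C1-N9 drops to a single bond.

B: So all four bonds of the ring change?

A: All four. The reactant `CCC(=O)[C@@H:2]1[CH2:3][C:1](c2ccccc2)=[N:9]1` is a four-membered ring with one nitrogen. Its ring double bond is C1-N9.

B: What does each ring atom carry?

A: C1 carries the phenyl group, C2 carries a hydrogen and the propanoyl group, C3 is a methylene carbon, and N9 has its two ring neighbours and no hydrogen.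

B: And the open form?

A: The product `[CH2:3]=[C:1](/[N:9]=[CH:2]\C(=O)CC)c1ccccc1` is a chain. C3 is now a terminal methylene, doubly bonded to C1. C1 holds the phenyl group and a single bond to N9, and N9 is doubly bonded to C2, which keeps its hydrogen and the propanoyl group.

B: What becomes of the stereocentre at C2?

A: C2 is a stereocentre as drawn in the reactant. In the product it is a doubly bonded carbon and the stereocentre is gone, and the product is drawn with one defined geometry at that double bond.

B: And the carbonyl group?

A: It stands next to C2 in both structures, drawn alike on each side. In the calculation the transition state between the two structures has this carbonyl group s-cis to the forming N9-C2 double bond.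

B: How high is the saddle point for this opening?

A: Energies are electronic, at B3LYP-D3(BJ)/def2-SVP; the barrier is counted from the minimum at the reactant end of the path; each number in a solvent rests on single points at the gas-phase geometries and is set against the gas phase; 0.5 kcal/mol or less counts as about the same. For this ring opening the calculation finds a barrier of 33.1 kcal/mol in the gas phase.

B: This saddle point joins the ring at one end of the path to the open chain at the other.

A: The conductor-like model lowers the barrier by 1.5 kcal/mol in acetonitrile and lowers it by 0.7 kcal/mol in toluene.

B: SMD lowers the barrier by 0.4 kcal/mol in acetonitrile and raises it by 0.5 kcal/mol in toluene: both count as about the same as in the gas phase.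

A: For toluene SMD leaves the barrier 1.2 kcal/mol above the conductor-like model's, the larger of the two gaps between the models.

B: The charges are IAO charges.

A: The labelled atoms are the ring atoms of the reactant as drawn, with C1 bearing the phenyl group, C2 the propanoyl group, C3 the methylene carbon and N9 the nitrogen: C3-C2 breaks, C3-C1 rises to a double bond, N9-C2 rises to a double bond and C1-N9 drops to a single bond.

A: The labelled atoms bear about as much charge, whatever its sign, at the transition state as at the reactant end of the path.

B: Take 100 steps computed alike whose labelled atoms bear about as much charge, signs aside, at the transition state: acetonitrile in the conductor-like model lowers the barrier in 46 of them, leaves it about the same in 36 and raises it in 18; this step is among the 46 with the lower barrier; in SMD acetonitrile leaves this step's barrier about the same.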